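`C[C:2](/[N:3]=[CH:9]/O)=[C:6](\C)N`

One bond has to be made in this step, C6-C9, and no bond of the drawn skeleton is broken outright. Three bonds have to change their order around it: C2-C6 drops to a single bond, C2-N3 rises to a double bond, and C9-N3 drops to a single bond. The reactant `C[C:2](/[N:3]=[CH:9]/O)=[C:6](\C)N` is an open chain in which C6, bearing a methyl and an amino group, is joined through C2 and N3 to C9, the carbon that carries the hydroxyl group. Joining the two ends of that chain gives `C[C:2]1=[N:3][CH:9](O)[C:6]1(C)N`. At the saddle point the reacting atoms C2, N3, C9 and C6 form a ring of four atoms.

The saddle point and the minima on both sides of it were optimised at B3LYP-D3(BJ)/def2-SVP; every other level enters as a single point on those geometries. Two questions are then open. How high is the barrier to this closure, and how does the number move when the level is changed? As to conventions, energies are given in electronic energy at B3LYP-D3(BJ)/def2-SVP in the gas phase, unless something else is named, and a barrier is counted from the minimum at the reactant end of the path.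

For the barrier, the calculation gives the following account: with the saddle point and the minima on both sides kept as optimised at B3LYP-D3(BJ)/def2-SVP, the barrier in electronic energy above the minimum at the reactant end of the path in the gas phase comes to 46.5 kcal/mol at B3LYP-D3(BJ)/def2-SVP, 47.0 kcal/mol at B3LYP/def2-SVP, 47.6 kcal/mol at M06-2X/def2-TZVP and 45.8 kcal/mol at ωB97M-V/def2-TZVP.

The reaction energies deserve a paragraph of their own. At the level of the geometry the calculation gives a 17.8 kcal/mol reaction energy in electronic energy between the minima at the two ends of the path at B3LYP-D3(BJ)/def2-SVP in the gas phase. Leaving out the dispersion term, it gives an 18.1 kcal/mol reaction energy in electronic energy between the minima at the two ends of the path at B3LYP/def2-SVP//B3LYP-D3(BJ)/def2-SVP in the gas phase. The next level in the series yields a 14.7 kcal/mol reaction energy in electronic energy between the minima at the two ends of the path at M06-2X/def2-TZVP//B3LYP-D3(BJ)/def2-SVP in the gas phase, and the remaining one yields a 12.1 kcal/mol reaction energy in electronic energy between the minima at the two ends of the path at ωB97M-V/def2-TZVP//B3LYP-D3(BJ)/def2-SVP in the gas phase.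

What remains is the size of each shift in the barrier against the level of the geometry, for this one saddle point. Concerning the dispersion term, at B3LYP-D3(BJ)/def2-SVP, in electronic energy, the D3(BJ) dispersion term moves the barrier, counted from the minimum at the reactant end of the path, by 0.4 kcal/mol, which counts as about the same. For the second comparison, in electronic energy in the gas phase, the change from B3LYP-D3(BJ)/def2-SVP to M06-2X/def2-TZVP//B3LYP-D3(BJ)/def2-SVP raises the barrier, counted from the minimum at the reactant end of the path, by 1.1 kcal/mol. For the third, in electronic energy in the gas phase, the change from B3LYP-D3(BJ)/def2-SVP to ωB97M-V/def2-TZVP//B3LYP-D3(BJ)/def2-SVP moves the barrier, counted from the minimum at the reactant end of the path, by 0.8 kcal/mol, which counts as about the same.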